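Two bonds have to form in `CC[c:7]1o[cH:8][cH:6][cH:4]1.FC(F)[CH:5]=[O:1]>>CC[C@:7]12O[C@H:8]([CH:6]=[CH:4]1)[O:1][C@H:5]2C(F)F`: C7-C5 and C8-O1. Read off the drawing, C5-O1 drops to a single bond, C7-C4 and C6-C8 each drop to a single bond, and C4-C6 rises to a double bond. C7 carries the ethyl group and C5 carries the difluoromethyl group. The ring oxygen stays bonded to both C7 and C8, so the five-membered ring stays closed. The step drawn here, read from left to right, is a hetero-Diels-Alder reaction of a diene with a heterodienophile. At the transition state the reacting atoms form a ring of six atoms, and the arrangement is exo, with the difluoromethyl group as the reference.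

Three things remain open. How high is the barrier? How does that figure move when the level changes and the geometries stay as they are? And where does the step lead?

First the terms of the count: unless something else is named, barriers are counted from the separated molecules and given in electronic energy, in the gas phase, at ωB97M-V/def2-TZVP//B3LYP-D3(BJ)/def2-SVP. For this saddle point the calculation finds a barrier that comes to 18.6 kcal/mol in electronic energy above the separated molecules at ωB97M-V/def2-TZVP//B3LYP-D3(BJ)/def2-SVP in the gas phase.

That figure belongs to a single level. What do other levels make of the very same structures? With the saddle point and the minima on both sides kept as optimised at B3LYP-D3(BJ)/def2-SVP, the barrier in electronic energy above the separated molecules in the gas phase comes to 16.1 kcal/mol at B3LYP-D3(BJ)/def2-SVP, 15.1 kcal/mol at B3LYP-D3(BJ)/6-31G(d), 12.5 kcal/mol at PBE0-D3(BJ)/def2-SVP and 18.6 kcal/mol at ωB97M-V/def2-TZVP. A sceptic then asks for the distance of each from the level of the geometries. One comparison keeps the functional and swaps the basis set: set against B3LYP-D3(BJ)/def2-SVP, B3LYP-D3(BJ)/6-31G(d)//B3LYP-D3(BJ)/def2-SVP moves the barrier, counted from the separated molecules, by 1.0 kcal/mol: the two values count as about the same; both barriers are in electronic energy in the gas phase. The other swaps the functional and keeps the basis set: set against B3LYP-D3(BJ)/def2-SVP, PBE0-D3(BJ)/def2-SVP//B3LYP-D3(BJ)/def2-SVP lowers the barrier, counted from the separated molecules, by 3.6 kcal/mol; both barriers are in electronic energy in the gas phase.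

That leaves the far end of the path. The calculation reports a reaction energy of 4.6 kcal/mol in electronic energy between the minima at the two ends of the path at B3LYP-D3(BJ)/def2-SVP in the gas phase. The step has a reaction energy of -1.6 kcal/mol in electronic energy between the minima at the two ends of the path at ωB97M-V/def2-TZVP//B3LYP-D3(BJ)/def2-SVP in the gas phase.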